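`CC(C)(C)/[CH:3]=[CH:9]/[CH2:2][B:6](Cl)Cl>>CC(C)(C)[C@@H:3]([CH:9]=[CH2:2])[B:6](Cl)Cl`

`C[Si](C)(C)/[CH:3]=[CH:9]/[CH2:2][B:6](Cl)Cl>>C[Si](C)(C)[C@H:3]([CH:9]=[CH2:2])[B:6](Cl)Cl`

The two reactions drawn here belong to one class: read from left to right, each is a 1,3-borotropic shift of an allylboron compound.

What stays the same in both reactions is the working part of the molecule. Each starting material is a chain of three carbons, C2, C9 and C3, with a double bond between C9 and C3 and a single bond between C2 and C9. C2 is a methylene carbon, and it holds the boron atom B6, which carries two chlorines. In the tert-butyl member and the trimethylsilyl member alike, boron moves from one end of the chain to the other: B6-C3 forms and B6-C2 breaks. Along the chain, C2-C9 rises to a double bond and C9-C3 drops to a single bond.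

The one group that is changed is the group on C3, so it sits directly on the carbon that gains the bond to boron. The tert-butyl member has a quaternary carbon attached to C3, and the trimethylsilyl member has a silicon atom there; each of these carries three methyl groups. Each product has a terminal alkene, C9 and C2, and C3 now holds C9, B6, a hydrogen and the changed group, which makes C3 a stereocentre as drawn.

No structure is optimised anew in the solvent model: the geometries are the gas-phase ones; every barrier below is an electronic energy at B3LYP-D3(BJ)/def2-SVP; no lower barrier is named where the two lie within 1.0 kcal/mol; either member's barrier starts from the reactant at its lowest located minimum.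

In the gas phase one finds a barrier of 23.9 kcal/mol for the tert-butyl member and of 21.2 kcal/mol for the trimethylsilyl member; the trimethylsilyl member's is the lower by 2.7 kcal/mol.

In a conductor-like polarizable continuum model of acetonitrile, the tert-butyl member has a barrier of 20.9 kcal/mol and the trimethylsilyl member one of 18.4 kcal/mol, a gap of 2.5 kcal/mol with the trimethylsilyl member as the lower.

With the change of medium the tert-butyl member's barrier moves by -3.0 kcal/mol and the trimethylsilyl member's by -2.8 kcal/mol; the gap, the trimethylsilyl member's barrier less the tert-butyl member's, goes from -2.7 kcal/mol to -2.5 kcal/mol: a move of 0.2 kcal/mol.

Across 90 counted pairs of 91 reactions in this class, barriers move by 0.5 kcal/mol in the median, gaps by 0.2 kcal/mol, each taken without its sign; in eight of ten pairs the gap moves by 0.4 kcal/mol at most; among the 56 pairs with a called gap in the gas phase the order is the same in the conductor-like model of acetonitrile for 54, the other way round for none and too close to call for 2; this pair is one of those counted.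

For a further pair of this class, the estimate of the gap in the conductor-like model of acetonitrile is the gap in the gas phase, to within 0.4 kcal/mol in eight cases of ten; against a gap's 0.2 kcal/mol, a barrier's own median move is 0.5 kcal/mol: twice as much or more; these numbers are on the change of medium alone, not on how true the continuum model is.

With 0.2 kcal/mol, the move of this pair's gap lies within the 0.4 kcal/mol that eight of ten keep; the pair's order holds: the trimethylsilyl member has the lower barrier in the gas phase and in the conductor-like model of acetonitrile.

How often such an estimate holds was counted on some computed cases of the class; for further cases it may hold less often.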